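The forecaster thought first of a shift of the cyano group from one ring atom to its neighbour. The drawn structures show that much to anyone: in `N#[C:9][n:3]1[c:5](N)[n:6][cH:4][cH:7]1` the cyano carbon C9 is bonded to the ring nitrogen N3, and in `N#[C:9][CH:7]1[CH:4]=[N:6][C:5](N)=[N:3]1` it is bonded to the ring carbon C7, which still carries its hydrogen. N3-C9 breaks and C7-C9 forms.

What would the crossing look like? The forecaster pictured C9 passing over the edge of the ring, and it reasoned that C9 would be partly bonded to both N3 and C7 on the way. The forecaster judged the cyano group a comfortable migrator, so the shift by itself should cost a moderate amount. The expense, in the forecaster's view, lay in the ring. It reasoned that the delocalised five-membered ring of the reactant would give up its stabilisation once C7 became tetrahedral. The forecaster argued that the amino group on C5 could soften that loss only a little. It therefore expected a step that climbs in energy, and it expected a high barrier made of the ring's loss plus the cost of the migration. From the climb the forecaster inferred that the saddle point should look like the product. The forecaster pictured C9 almost equidistant from its two partners, and it expected C9 to lean toward C7.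

What has to be known before any of this can be weighed? To begin with, where C9 stands at the saddle point. Is the stationary point a true saddle? The optimised structure has a single imaginary frequency of 589i cm-1. The new bond comes next: the geometry shows C7-C9 measuring 1.61 Å at the transition state, and the same bond ends as C7-C9 measuring 1.47 Å at the product end of the path. For this distance, the blind forecast of 2.05 Å for C7-C9 at the transition state was 0.44 Å too long. The bond that is given up starts as N3-C9 measuring 1.34 Å at the reactant end of the path and appears at the saddle as N3-C9 measuring 1.54 Å at the transition state. The forecast of 2.12 Å for N3-C9 was 0.58 Å too long. By distance, C9 stands slightly nearer N3 at the saddle, so the guess that it would lean toward C7 does not hold.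

How high is the crossing? An energy needs its convention: unless something else is named, an energy here is an electronic energy at ωB97M-V/def2-TZVP on geometries from B3LYP-D3(BJ)/def2-SVP in the gas phase, and a barrier is counted from the minimum at the reactant end of the path. With that fixed, the calculation finds a 51.9 kcal/mol barrier in electronic energy above the minimum at the reactant end of the path at ωB97M-V/def2-TZVP//B3LYP-D3(BJ)/def2-SVP in the gas phase. On the height of the crossing, the blind forecast of 47.0 kcal/mol for the barrier in electronic energy above the minimum at the reactant end of the path at ωB97M-V/def2-TZVP//B3LYP-D3(BJ)/def2-SVP in the gas phase was 4.9 kcal/mol too low. The two ends of the path are joined by a reaction energy in electronic energy between the minima at the two ends of the path at ωB97M-V/def2-TZVP//B3LYP-D3(BJ)/def2-SVP in the gas phase that comes to 0.1 kcal/mol. At this level the two ends are almost equal in energy, so the step falls short of the climb that the forecaster expected.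

How far along is the exchange at the top? Distances alone leave that open, and a second measure is needed: charges are IAO charges and bond orders are Wiberg bond orders in the IAO basis, at B3LYP-D3(BJ)/def2-SVP. By that measure, C7-C9 has made 64% of its change in bond order at the transition state, while N3-C9 has made 40% of its change in bond order. Over both bonds, on average the two forming and breaking bonds stand at 52% of their change in bond order. Concerning the place of the saddle point on the path, the blind forecast that the transition state would be late does not hold: the saddle point is central.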